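`CC(C)Cc1ccc[n:9][c:1]1[N:3]=[N+:4]=[N-:2]`

Start with the bonds: which one has to be made, which have to be broken, and does N9-N2 stand among them? Read the step as drawn: `CC(C)Cc1ccc[n:9][c:1]1[N:3]=[N+:4]=[N-:2]>>CC(C)Cc1ccc[n:9]2[c:1]1[n:3][n:4][n:2]2`. The step drawn here, read from left to right, is an azide-tetrazole ring closure.

What is on the left? A six-membered pyridine ring with N9 as its ring nitrogen. C1 is the ring carbon next to N9, and it carries the azide chain: N3 is bonded to C1, N4 stands in the middle with a formal plus charge, and N2 is the end atom with a formal minus charge. The other ring neighbour of C1 carries an isobutyl group. What is on the right? A fused pair of rings: the six-membered ring shares the bond between C1 and N9 with a five-membered tetrazole ring, whose atoms are C1, N3, N4, N2 and N9. Which bond is new? N9-N2 forms, and it closes that ring. Which bond is gone? None: the drawing breaks no bond. C1-N3 gains double-bond character. N9 now has three ring bonds, to C1, to N2 and to its carbon neighbour, and the product is drawn with no formal charges.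

The energies are electronic, in the gas phase; reaction energies are differences between the reactant and the product, each at its lowest located minimum; the geometries come from B3LYP-D3(BJ)/def2-SVP and stay the same at both levels. This step's reaction energy is -0.4 kcal/mol at B3LYP-D3(BJ)/def2-SVP and -6.2 kcal/mol at ωB97M-V/def2-TZVP: the reaction energy shifts by -5.8 kcal/mol. Over 401 counted steps of this class, shifts run from -6.2 kcal/mol to -5.1 kcal/mol in eight cases of ten, with a median of -5.7 kcal/mol; this step, one of those counted, lies inside that span. On a further step of the class, take 5.7 kcal/mol off its reaction energy at B3LYP-D3(BJ)/def2-SVP to estimate the one at ωB97M-V/def2-TZVP, give or take 0.6 kcal/mol, as far as that span reaches from the median; the margin is on the shift between the two levels alone, not on how accurate either level is. On this step: -0.4 kcal/mol less 5.7 kcal/mol gives -6.1 kcal/mol; at ωB97M-V/def2-TZVP the calculation gives -6.2 kcal/mol; the difference, 0.1 kcal/mol, is inside the margin.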